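A: Here is the step as drawn: `CC[C:3](/[CH:7]=[N:8]/c1ccco1)=[N+:1]=[N-:2]>>CC[c:3]1[cH:7][n:8](-c2ccco2)[n:2][n:1]1`. On the left, C3 carries an ethyl group and the diazo unit, with N1 bonded to C3 and N2 at the end of the chain. C3 is also bonded to C7, which bears one hydrogen and a double bond to the imine nitrogen N8. N8 carries the furan ring through a ring carbon next to the oxygen. N1 has the formal positive charge, and N2 has the formal negative charge.

B: What has to happen to reach the right-hand side?

A: N2 must bond to N8. The new bond N8-N2 closes a ring of five atoms: C3, C7, N8, N2 and N1. As drawn, C7-C3 gains double-bond character, and N8-C7 and C3-N1 each drop to a single bond. The ethyl group stays on C3, and the furan ring stays on N8. The step drawn here, read from left to right, is a ring closure of an alpha-diazoimine to a 1,2,3-triazole.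

B: How high is the barrier to closing N8-N2, and how far does that number differ from level to level?

A: The saddle point and the minima on both sides were optimised at B3LYP-D3(BJ)/def2-SVP. The setting, unless another is named: electronic energy, B3LYP-D3(BJ)/def2-SVP, the gas phase, with a barrier measured from the minimum at the reactant end of the path. On those geometries, the calculation gives an 8.8 kcal/mol barrier at B3LYP-D3(BJ)/def2-SVP in the gas phase, in electronic energy, above the minimum at the reactant end of the path. The two ends of the path are linked by a -13.5 kcal/mol reaction energy at B3LYP-D3(BJ)/def2-SVP in the gas phase, in electronic energy, between the minima at the two ends of the path.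

B: Every other level is then a single point on those geometries. Take the level that keeps the functional and changes the basis set. What does B3LYP-D3(BJ)/6-31G(d) give?

A: On the same geometries, the calculation returns an 8.2 kcal/mol barrier at B3LYP-D3(BJ)/6-31G(d)//B3LYP-D3(BJ)/def2-SVP in the gas phase, in electronic energy, above the minimum at the reactant end of the path. Going from B3LYP-D3(BJ)/def2-SVP to B3LYP-D3(BJ)/6-31G(d)//B3LYP-D3(BJ)/def2-SVP, in electronic energy in the gas phase, moves the barrier, counted from the minimum at the reactant end of the path, by 0.6 kcal/mol: the two values count as about the same. For the whole step, it has a -14.1 kcal/mol reaction energy at B3LYP-D3(BJ)/6-31G(d)//B3LYP-D3(BJ)/def2-SVP in the gas phase, in electronic energy, between the minima at the two ends of the path.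

B: Now the level that keeps the basis set and changes the functional. What does ωB97X-D/def2-SVP give?

A: On those geometries, the calculation yields a 9.9 kcal/mol barrier at ωB97X-D/def2-SVP//B3LYP-D3(BJ)/def2-SVP in the gas phase, in electronic energy, above the minimum at the reactant end of the path. For the whole step, there is a -20.4 kcal/mol reaction energy at ωB97X-D/def2-SVP//B3LYP-D3(BJ)/def2-SVP in the gas phase, in electronic energy, between the minima at the two ends of the path.

B: The last level changes functional and basis set at once. How high is the barrier there?

A: On the same geometries, the calculation arrives at a 10.1 kcal/mol barrier at ωB97M-V/def2-TZVP//B3LYP-D3(BJ)/def2-SVP in the gas phase, in electronic energy, above the minimum at the reactant end of the path. For the whole step, it has a -20.2 kcal/mol reaction energy at ωB97M-V/def2-TZVP//B3LYP-D3(BJ)/def2-SVP in the gas phase, in electronic energy, between the minima at the two ends of the path. Going from B3LYP-D3(BJ)/def2-SVP to ωB97M-V/def2-TZVP//B3LYP-D3(BJ)/def2-SVP, in electronic energy in the gas phase, raises the barrier, counted from the minimum at the reactant end of the path, by 1.3 kcal/mol.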